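`C[C:6]#[N+:4][S-:9].CO[C:3]1=[CH:2]CCC1=O>>CO[C@@:3]12C(=O)CC[C@@H:2]1[S:9][N:4]=[C:6]2C`

`[CH:6]#[N+:4][S-:9].CO[C:3]1=[CH:2]CCC1=O>>CO[C@:3]12C(=O)CC[C@H:2]1[S:9][N:4]=[CH:6]2`

Each of the two reactions drawn here, read from left to right, is a 1,3-dipolar cycloaddition of a nitrile sulfide to an alkene.

The two structures differ at one place: the methyl member has a methyl group on C6 of the nitrile sulfide, and the hydrogen member has a hydrogen there. That group sits directly on a reacting atom, a carbon that takes part in a new bond. In both members the nitrile sulfide is a chain of three atoms: C6 is triple-bonded to N4, which bears the plus charge, and N4 is bonded to S9, which bears the minus charge. The partner is the same molecule in both reactions, a five-membered ring ketone with a carbon-carbon double bond inside the ring. Its methoxy group stands on C3, the alkene carbon next to the carbonyl carbon, and C2, the other alkene carbon, carries one hydrogen. Two bonds form, C6-C3 and S9-C2, and no bond breaks. In the same step C6-N4 goes from triple to double and C3-C2 drops to a single bond. Each product has two five-membered rings sharing one edge: the old ketone ring and a new ring holding one sulfur and one nitrogen. The drawn charges are gone, and C6 now carries its methyl or hydrogen on a carbon-nitrogen double bond.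

Which barrier is the lower is said only for gaps over 1.0 kcal/mol; one set of geometries, from B3LYP-D3(BJ)/def2-SVP, serves both kinds of energy, and the harmonic frequencies come from there too; a barrier means, for both members, the height above the separated molecules; the level and the medium stay the same throughout: B3LYP-D3(BJ)/def2-SVP, in the gas phase; 298.15 K and 1 atm, ideal gas, are the conditions of the free energies; the free energy, unlike the electronic energy, counts that two separate molecules give up free motion to reach one saddle point.

In electronic energy the calculation gives 3.9 kcal/mol for the methyl member and 6.5 kcal/mol for the hydrogen member: the two lie 2.6 kcal/mol apart, and the methyl member has the lower barrier.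

In free energy one finds a barrier of 17.2 kcal/mol for the methyl member and of 18.6 kcal/mol for the hydrogen member, a gap of 1.4 kcal/mol with the methyl member as the lower.

The methyl member's barrier moves by +13.3 kcal/mol from electronic energy to free energy, the hydrogen member's by +12.1 kcal/mol; with its sign, as the hydrogen member's barrier less the methyl member's, the gap reads +2.6 kcal/mol and then +1.4 kcal/mol: a move of 1.2 kcal/mol.

Over 522 counted pairs, made of 364 reactions of this class, the same change of the kind of energy moves a barrier by 13.0 kcal/mol in the median and a pair's gap by 0.5 kcal/mol, sizes without sign; eight of ten gaps move by 1.0 kcal/mol or less; where the gap is called in electronic energy, in 284 pairs, the order holds in free energy in 229, turns in 1 and is too close to call in 54; the count holds this pair too.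

Where a further pair of the class comes in, the estimate of the gap in free energy is the gap in electronic energy, to within 1.0 kcal/mol in eight cases of ten; a barrier by itself moves by 13.0 kcal/mol in the median, at least twice as far as a gap (0.5 kcal/mol); these numbers leave aside how near the harmonic treatment comes to the truth.

Worked on this pair: a move of 1.2 kcal/mol, beyond the 1.0 kcal/mol that eight of ten keep; the pair's order holds: the methyl member has the lower barrier in electronic energy and in free energy.

How often such an estimate holds was counted on some computed cases of the class; for further cases it may hold less often.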